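`[CH2:1]=[N+:7]=[N-:9].COC(=O)[C:2]#[N:4]`

Two hydrogens sit on C1, the carbon end of the diazo compound `[CH2:1]=[N+:7]=[N-:9]`, which continues through N7 to N9 and is drawn with a positive formal charge on N7 and a negative one on N9. A methyl ester group sits on C2, the carbon of the cyano group in `COC(=O)[C:2]#[N:4]`, and N4 is the nitrogen of that group. The step as drawn is `[CH2:1]=[N+:7]=[N-:9].COC(=O)[C:2]#[N:4]>>COC(=O)[C:2]1=[N:4][N:9]=[N:7][CH2:1]1`. As drawn, from left to right, this step is a 1,3-dipolar cycloaddition of a diazo compound to a cyano group. The product side is one molecule, `COC(=O)[C:2]1=[N:4][N:9]=[N:7][CH2:1]1`, with a ring of five atoms, C1, C2, N4, N9 and N7, and no formal charges. Two bonds are new on that side: C1-C2 joins the carbon ends of the two reactants, and N9-N4 joins their terminal nitrogens. No drawn bond breaks. C2-N4, triple in the reactant, is a double bond in the product, and C1-N7 drops to a single bond. Each reaction energy is the difference between the separate, relaxed molecules of the two sides: what the product side has, less what the reactant side has; in this class two molecules become one; everything here is at B3LYP-D3(BJ)/def2-SVP in the gas phase, the geometries and harmonic frequencies too. A correction of +4.3 kcal/mol leads from this step's reaction energy of -16.8 kcal/mol in electronic energy to -12.5 kcal/mol with zero-point energy. The correction is a change in zero-point energy, the energy that every vibration keeps even at absolute zero: where two molecules join, part of their translation and rotation turns into new vibrations, which add to the product side's zero-point energy. Leaving the class aside and counting all 22,029 computed steps in which two molecules become one, none larger than 28 non-hydrogen atoms, the corrections centre on a median of +4.5 kcal/mol, with four in five between +3.4 kcal/mol and +5.6 kcal/mol; where no class is known, add 4.5 kcal/mol to the electronic reaction energy and keep a margin of 1.1 kcal/mol. That margin comes from the classes counted, most of them cycloadditions, and holds less often outside them. In this one class 63 steps are counted: median correction +4.0 kcal/mol, four fifths of them between +3.2 kcal/mol and +4.6 kcal/mol; this step's own correction lies inside that range. With the class known, add 4.0 kcal/mol to a further step's electronic reaction energy to get the one with zero-point energy, with a margin of 0.8 kcal/mol (how far that range reaches from its median); neither margin says how accurate a reaction energy is at this level: each measures the spread of the correction. Worked on this step, the rule by the count of molecules gives -12.3 kcal/mol; computed: -12.5 kcal/mol; 0.2 kcal/mol apart, inside the count's margin of 1.1 kcal/mol. The class's rule on this step: -16.8 kcal/mol plus 4.0 kcal/mol gives -12.8 kcal/mol, 0.3 kcal/mol from the computed -12.5 kcal/mol, inside the class's margin of 0.8 kcal/mol; of the two the rule by the count of molecules lands nearer.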